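Both paths start from the same two molecules, the azide `[N-:1]=[N+:8]=[N:2]c1ccc(Cl)cc1` and the alkyne `[CH:9]#[C:5]CC(F)F`, and both close a five-membered triazole ring. In the azide the three nitrogens form a chain: N2 carries the chlorophenyl ring, N8 stands in the middle, and N1 is the free end. In the alkyne a triple bond joins C5, which carries the difluoroethyl group, to C9, which carries hydrogen. Each path makes two new bonds, and each of these joins an end of the nitrogen chain to an alkyne carbon; N8 takes no new partner. The five ring atoms of both products are N2, N8, N1, C5 and C9. The paths part over the pairing of the ends.

The substituted carbon at terminal nitrogen path is drawn as `Clc1ccc([N:2]=[N+:8]=[N-:1])cc1.FC(F)C[C:5]#[CH:9]>>FC(F)C[c:5]1[n:1][n:8][n:2](-c2ccc(Cl)cc2)[cH:9]1`. Here N1-C5 and N2-C9 form, and the product is `FC(F)C[c:5]1[cH:9][n:2](-c2ccc(Cl)cc2)[n:8][n:1]1`, where C9 lies between the nitrogen with the chlorophenyl ring and the carbon with the difluoroethyl group. The substituted carbon at substituted nitrogen path is drawn as `Clc1ccc([N:2]=[N+:8]=[N-:1])cc1.FC(F)C[C:5]#[CH:9]>>FC(F)C[c:5]1[n:2](-c2ccc(Cl)cc2)[n:8][n:1][cH:9]1`. Here N2-C5 and N1-C9 form, and the product is `FC(F)C[c:5]1[cH:9][n:1][n:8][n:2]1-c1ccc(Cl)cc1`, where N2 and C5 are direct ring neighbours, each with its substituent. How high is the barrier on each path, and can the two be told apart? How do the two products compare? By bond order is meant the Wiberg bond order in the IAO basis, by charge the IAO charge, at B3LYP-D3(BJ)/def2-SVP. How far have the new bonds come at each transition state, and do they keep pace?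

On both paths the reacting atoms N2, N8, N1, C5 and C9 form a ring of five atoms at the transition state. The transition state is early in both paths. For the pairing of N1 with C5 and N2 with C9, the two forming bonds have made 22% of their change in bond order on average at the transition state of the substituted carbon at terminal nitrogen path. For the pairing of N2 with C5 and N1 with C9, the two forming bonds have made 23% of their change in bond order on average at the transition state of the substituted carbon at substituted nitrogen path.

With both transition states in view, the question of height comes up. Energies are given in electronic energy at ωB97M-V/def2-TZVP//B3LYP-D3(BJ)/def2-SVP in the gas phase and a barrier is counted from the separated molecules, unless something else is named. Side by side, the barrier in electronic energy above the separated molecules at ωB97M-V/def2-TZVP//B3LYP-D3(BJ)/def2-SVP in the gas phase on the substituted carbon at terminal nitrogen path, 19.9 kcal/mol, and that on the substituted carbon at substituted nitrogen path, 19.6 kcal/mol, are about the same. As a single gap, the barrier in electronic energy above the separated molecules at ωB97M-V/def2-TZVP//B3LYP-D3(BJ)/def2-SVP in the gas phase of the substituted carbon at substituted nitrogen path and that of the substituted carbon at terminal nitrogen path lie 0.3 kcal/mol apart, which counts as about the same. The substituted carbon at substituted nitrogen path and the substituted carbon at terminal nitrogen path lie too close to name a winner.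

What then sets the two transition states apart? One question concerns the pace of the new bonds, and another concerns the charge on the reacting atoms. Do N1-C5 and N2-C9 keep pace? N1-C5 and N2-C9 are about equally far along at the transition state of the substituted carbon at terminal nitrogen path. With the two paths set beside each other, the synchronicity at the transition state of the substituted carbon at terminal nitrogen path, 0.98, is larger than that at the transition state of the substituted carbon at substituted nitrogen path, 0.89.

Next comes the charge on the four atoms that take new bonds. The two nitrogen ends carry -0.17 e on N2 at the transition state of the substituted carbon at terminal nitrogen path and -0.16 e on N1. The two alkyne carbons carry -0.17 e on C9 and -0.04 e on C5. In the other pairing, the nitrogen ends carry -0.19 e on N2 at the transition state of the substituted carbon at substituted nitrogen path and -0.13 e on N1. Its alkyne carbons carry -0.01 e on C5 and -0.21 e on C9. For the free end of the azide chain, the charge on N1 at the transition state of the substituted carbon at substituted nitrogen path, -0.13 e, is more positive than that at the transition state of the substituted carbon at terminal nitrogen path, -0.16 e.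

The two triazole products remain. The reaction energy in electronic energy between the separate, relaxed molecules of the two sides at ωB97M-V/def2-TZVP//B3LYP-D3(BJ)/def2-SVP in the gas phase on the substituted carbon at substituted nitrogen path, -71.1 kcal/mol, is higher than that on the substituted carbon at terminal nitrogen path, -73.3 kcal/mol. The geometries carry barriers of their own, and the barrier in electronic energy above the separated molecules at B3LYP-D3(BJ)/def2-SVP in the gas phase on the substituted carbon at terminal nitrogen path, 13.7 kcal/mol, and that on the substituted carbon at substituted nitrogen path, 13.7 kcal/mol, are about the same.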